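I take the reaction as drawn: `C(CC[N:7]1CCCC(C1)(C)C)Oc1ccc(C(C)(C)CC)cc1.C(=C)[CH2:3][Br:2]>>C=C[CH2:3][N@@+:7]1(CCCOc2ccc(C(C)(C)CC)cc2)CCCC(C)(C)C1.[Br-:2]`. I read the groups around the reacting atoms. N7 is a ring nitrogen with three carbons on it and no hydrogen. The ring of the amine has six atoms. One ring carbon carries two methyl groups, and a single methylene separates that carbon from N7. The third carbon on N7 opens a chain of three methylene groups. That chain reaches an oxygen on a benzene ring, and opposite the oxygen sits a branched five-carbon alkyl group. On the other partner, C3 is a methylene between Br2 and a vinyl group.

Which bonds have to change? N7-C3 forms. C3-Br2 breaks. In the product N7 carries four carbons and a formal positive charge, and Br2 stands alone as bromide. As drawn, the step is a substitution of halide by a tertiary amine.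

Now I ask what the two bonds look like at the saddle point. In the allyl bromide I have a C3-Br2 separation of 1.96 Å at the path's start. Against that I set N7-C3 at 1.98 Å and C3-Br2 at 2.58 Å at the transition state. For the new bond I note N7-C3 at 1.53 Å in the path's last minimum.

I fix my terms for the electronic picture: bond orders (Wiberg) and charges were computed with GFN2-xTB. How far has each bond changed? Here I have an N7-C3 bond order of 0.37 at the saddle point beside a C3-Br2 bond order of 0.42. Which partner gives charge? The substrate has given up charge at the saddle point, and the allyl bromide has taken up charge at the saddle point.

One question remains: how high is the step? The neural network potential OrbMol v2 provided energies and coordinates. I fix the energy terms too: energies are gas-phase electronic energy, measured from the partners' complex, where nothing else is named. For this step the calculation finds a barrier that comes to 24.9 kcal/mol. The barrier is that of a single initial conformer. The potential imitates ωB97M-V/def2-TZVPD.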